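Start with the groups on the reacting atoms in `CO[C:9](=[O:1])[N:3](C)[SiH3:4]>>CO/[C:9]([O:1][SiH3:4])=[N:3]\C`. What sits on N3? A methyl group, the silyl group through Si4, and C9. And on C9? A methoxy group, a double bond to O1, and N3. You are looking at a neutral carbamate whose nitrogen bears a methyl group and a silyl group. As drawn, from left to right, this step is a 1,3-shift of a silyl group from nitrogen to oxygen. Which bonds change, then? Si4-O1 is the new bond and Si4-N3 is lost, as Si4 passes from N3 to O1. N3-C9 rises to a double bond, and C9-O1 drops to a single bond. What do you have on the right? A neutral open-chain molecule in which C9 carries two single-bonded oxygens, the methoxy oxygen and O1. O1 bears the silyl group, and N3 bears the methyl group and the double bond to C9.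

A reaction energy is the difference between the reactant and the product, each at its lowest located minimum; all energies are electronic energies in the gas phase; one set of geometries, optimised at B3LYP-D3(BJ)/def2-SVP, serves both levels. For this step the calculation gives a reaction energy of 13.7 kcal/mol at B3LYP-D3(BJ)/def2-SVP and of 12.2 kcal/mol at B3LYP-D3(BJ)/def2-TZVP, a shift of -1.5 kcal/mol. In this class, with 198 steps counted, the shift has a median of -1.7 kcal/mol, eight of ten from -2.3 kcal/mol to -1.5 kcal/mol; this step, one of those counted, lies at the upper end of that span. For a further step of this class, its reaction energy at B3LYP-D3(BJ)/def2-SVP less 1.7 kcal/mol stands for the one at B3LYP-D3(BJ)/def2-TZVP, with a margin of 0.6 kcal/mol, as far as that span reaches from the median; the margin is on the shift between the two levels alone, not on how accurate either level is. Applied to this step, the rule turns 13.7 kcal/mol into 12.0 kcal/mol (less 1.7 kcal/mol); at B3LYP-D3(BJ)/def2-TZVP the calculation gives 12.2 kcal/mol; the difference, 0.2 kcal/mol, is inside the margin.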